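Next to the reacting atoms in `C/C(c1ccncc1)=[C:7]1\[CH2:9][C:6](=O)[O:1]1>>CC(c1ccncc1)=[C:7]=[CH2:9].O=[C:6]=[O:1]` sit a methyl group and a pyridine ring, both on the carbon double-bonded to C7; the pyridine is joined through the carbon opposite its nitrogen. The step drawn here, read from left to right, is a loss of carbon dioxide from a 4-alkylidene beta-lactone to an allene. The reactant, `C/C(=[C:7]1\[CH2:9][C:6](=O)[O:1]1)c1ccncc1`, holds a four-membered ring made of C7, C9, C6 and O1. C7 is the ring carbon that carries the double bond outside the ring; it has single bonds to C9 and to O1 and bears no hydrogen. C9 is a methylene group, with two hydrogens and single bonds to C7 and C6. C6 is the carbonyl carbon of the lactone: it holds a doubly bonded oxygen outside the ring and has single bonds to O1 and C9. O1 is the ring oxygen, joining C6 to C7, and the ring is therefore an ester whose single-bonded oxygen stands on an alkene carbon. The methyl group and the pyridine ring have no bond that changes in the drawing. Two bonds on opposite sides of the ring are lost: C9-C6 breaks and O1-C7 breaks. The other two ring bonds change in the same step: C9-C7 rises to a double bond, and C6-O1 rises to a double bond. In the allene `[CH2:9]=[C:7]=C(C)c1ccncc1`, C7 now bears two double bonds and no oxygen, one to C9 and one to the carbon with the methyl group and the pyridine ring, while C9 bears its two hydrogens at the end of the chain. In `O=[C:6]=[O:1]`, C6 now bears two double bonds to oxygen, one of them to O1. Geometries from B3LYP-D3(BJ)/def2-SVP; on them electronic energies in the gas phase, barriers from the reactant at its lowest located minimum. -3.8 kcal/mol: by so much this step's barrier moves from B3LYP-D3(BJ)/def2-SVP, 49.7 kcal/mol, to B3LYP-D3(BJ)/def2-TZVP, 45.9 kcal/mol. Among the 39 steps of its class computed alike the median move is -3.7 kcal/mol; between -4.1 kcal/mol and -3.1 kcal/mol lie eight of ten: this step lies inside that span. A next step of this class computed alike: its barrier at B3LYP-D3(BJ)/def2-SVP plus the class's median, give or take 0.6 kcal/mol, is what to expect at B3LYP-D3(BJ)/def2-TZVP: it held in eight of ten or more of these steps. On this step itself 49.7 kcal/mol with the median added gives 46.0 kcal/mol, 0.1 kcal/mol from the 45.9 kcal/mol at B3LYP-D3(BJ)/def2-TZVP: within that allowance; taken as it is, the barrier at B3LYP-D3(BJ)/def2-SVP misses that at B3LYP-D3(BJ)/def2-TZVP by 3.8 kcal/mol; this step is one of the 39 steps counted. With the geometries unchanged, a better level, ωB97M-V/def2-TZVP, gives this step a barrier of 53.8 kcal/mol.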